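We put the whole structure on the board: `[CH2:1]1[CH2:3][CH2:6][N:2]([CH2:4][C@H:7]1[OH:8])[C:9](N1CC(C1)O[C@@H](c1ccc(cc1)Cl)c1c(nccc1)Cl)=[O:5]`. We start at the chlorine on the benzene ring and walk inward to the stereogenic carbon, which also carries a chloropyridine ring and an ether oxygen. That oxygen leads us into an azetidine, whose nitrogen bonds to the carbonyl carbon C9, bearing O5. From C9 we step onto N2, and here the moving part begins. No bond forms or breaks: this is a piperidine ring passing out of its chair. We trace it as N2-C4-C7-C1-C3-C6, and C6 bonds back to N2. The hydroxyl O8 hangs on C7, one atom along from C4, while the carbonyl group sits on N2. A neural network potential named OrbMol v2 provided structures and energies. We now ask our questions at the board. Where does the hydroxyl stand at the start? What shape does the ring reach? How puckered is the ring at the top, and does N2 stay flat beside C9? What does the climb cost, and where does the path end? The potential was built to copy ωB97M-V with def2-TZVPD. We take the shapes first. In the chair, O8 on C7 is equatorial. From the chair the ring goes over to a twist-boat. At the top the total pucker of the ring comes to 0.57 Å; it is 0.56 Å in the chair and 0.76 Å in the twist-boat. The departure from flat about C9-N2 measures about 5° at the top. Now we turn to the energies. Barriers count from the starting form, as gas-phase electronic energy. The ring climbs to the top over a barrier of 10.2 kcal/mol. The path began from one starting conformer. Counted from the start, the final form is 4.0 kcal/mol higher. The twist-boat faces a return barrier of 6.2 kcal/mol. This is the first leg of a ring inversion; the way on to the other chair was not computed.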